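`[H]/[N:7]=[N:3]/[CH:6](N)[C:8](=O)OO`

The bonds of this step change in a ring of four atoms at the saddle point, N7, N3, C6 and C8: `[H]/[N:7]=[N:3]/[CH:6](N)[C:8](=O)OO>>N/[CH:6]=[N:3]/[NH:7][C:8](=O)OO`.

What do the two sides show? On the left, C6 carries an amino group and the carbonyl carbon C8, and N7 carries a hydrogen and is double-bonded to N3. On the right, C8 is bonded to N7, and C6 keeps its amino group. N3 stays bonded to both C6 and N7, so only C8 changes its partner: the N7-C8 bond forms and the C8-C6 bond breaks in the same step. C6-N3 rises to a double bond, and N7-N3 drops to a single bond. That makes one bond formed, one broken and two that change their order.

Where do the energies of this step come from? The saddle point and the minima on both sides were optimised at B3LYP-D3(BJ)/def2-SVP, and every other level named below is a single point on those geometries. Energies are given in electronic energy at B3LYP-D3(BJ)/def2-SVP in the gas phase, unless something else is named, and a barrier is counted from the minimum at the reactant end of the path.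

How far does the barrier of this step depend on the level, and in which direction? Start with the level that shares its basis set with the geometry's own. Going from B3LYP-D3(BJ)/def2-SVP to B3LYP/def2-SVP//B3LYP-D3(BJ)/def2-SVP, in electronic energy in the gas phase, moves the barrier, counted from the minimum at the reactant end of the path, by 0.4 kcal/mol, which counts as about the same.

Next comes a level with another functional and another basis set. Going from B3LYP-D3(BJ)/def2-SVP to M06-2X/def2-TZVP//B3LYP-D3(BJ)/def2-SVP, in electronic energy in the gas phase, raises the barrier, counted from the minimum at the reactant end of the path, by 5.5 kcal/mol. The remaining level also brings a functional and a basis set of its own. Going from B3LYP-D3(BJ)/def2-SVP to ωB97M-V/def2-TZVP//B3LYP-D3(BJ)/def2-SVP, in electronic energy in the gas phase, raises the barrier, counted from the minimum at the reactant end of the path, by 5.1 kcal/mol.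

How high, then, is the barrier itself at each of these levels? In the calculation, the barrier in electronic energy above the minimum at the reactant end of the path in the gas phase, always with the saddle point and the minima on both sides as optimised at B3LYP-D3(BJ)/def2-SVP, comes to 46.1 kcal/mol at B3LYP-D3(BJ)/def2-SVP, 45.7 kcal/mol at B3LYP/def2-SVP, 51.6 kcal/mol at M06-2X/def2-TZVP and 51.2 kcal/mol at ωB97M-V/def2-TZVP.

One end of the path is still open. The product has its amino group on the carbon of the C6-N3 double bond, and its N7 carries both the hydrogen and C8. How does this end stand against the reactant end, level by level? Taking the levels in the order used above, the step carries a -27.5 kcal/mol reaction energy in electronic energy between the minima at the two ends of the path at B3LYP-D3(BJ)/def2-SVP in the gas phase. Next stands a -28.4 kcal/mol reaction energy in electronic energy between the minima at the two ends of the path at B3LYP/def2-SVP//B3LYP-D3(BJ)/def2-SVP in the gas phase. Then comes a -23.7 kcal/mol reaction energy in electronic energy between the minima at the two ends of the path at M06-2X/def2-TZVP//B3LYP-D3(BJ)/def2-SVP in the gas phase. Last of the four stands a -21.1 kcal/mol reaction energy in electronic energy between the minima at the two ends of the path at ωB97M-V/def2-TZVP//B3LYP-D3(BJ)/def2-SVP in the gas phase.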